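Read from the structures, `C[C:5](C)=[CH:7]/[C:6](N)=[C:3](\C)N>>C[C:5]1(C)[CH:7]=[C:6](N)[C:3]1(C)N` places its substituents on a chain of four carbons: C5 carries two methyl groups, C3 carries one methyl group and one amino group, C6 carries a second amino group, and C7 carries one hydrogen. C3 and C5 are the two ends of that chain, with C6 and C7 between them, and each end bears two substituents. C3-C5 forms as the new bond, which closes a four-membered carbon ring. C6-C3 drops to a single bond, C5-C7 drops to a single bond, and C6-C7 rises to a double bond. Both amino groups stay on the carbons that bore them, and in the product C3 and C5 stand next to each other, each with no hydrogen.

The saddle point and the minima on both sides were optimised at B3LYP-D3(BJ)/def2-SVP, and at the saddle point the reacting atoms form a ring of four atoms. Every other level in this discussion is a single point on those geometries: first M06-2X/def2-TZVP, then ωB97M-V/def2-TZVP. How high is the barrier to this closure at each of the three levels, what reaction energy belongs to each, and how far do the numbers differ from level to level? What follows is electronic energy at B3LYP-D3(BJ)/def2-SVP in the gas phase wherever nothing else is named, with each barrier counted from the minimum at the reactant end of the path. For the closure, the calculation gives a barrier in electronic energy above the minimum at the reactant end of the path at B3LYP-D3(BJ)/def2-SVP in the gas phase that comes to 36.1 kcal/mol. The first single point yields a barrier in electronic energy above the minimum at the reactant end of the path at M06-2X/def2-TZVP//B3LYP-D3(BJ)/def2-SVP in the gas phase that comes to 40.0 kcal/mol. The second single point yields a barrier in electronic energy above the minimum at the reactant end of the path at ωB97M-V/def2-TZVP//B3LYP-D3(BJ)/def2-SVP in the gas phase that comes to 38.3 kcal/mol.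

Now the two ends of the path. The ring closure carries a reaction energy of 8.7 kcal/mol in electronic energy between the minima at the two ends of the path at B3LYP-D3(BJ)/def2-SVP in the gas phase. The first single point assigns it a reaction energy of 8.3 kcal/mol in electronic energy between the minima at the two ends of the path at M06-2X/def2-TZVP//B3LYP-D3(BJ)/def2-SVP in the gas phase. The second single point assigns it a reaction energy of 5.6 kcal/mol in electronic energy between the minima at the two ends of the path at ωB97M-V/def2-TZVP//B3LYP-D3(BJ)/def2-SVP in the gas phase.

What separates each single point from the level of the geometry, as far as the barrier is concerned? For the first of them, in electronic energy in the gas phase, the change from B3LYP-D3(BJ)/def2-SVP to M06-2X/def2-TZVP//B3LYP-D3(BJ)/def2-SVP raises the barrier, counted from the minimum at the reactant end of the path, by 3.9 kcal/mol. For the second, in electronic energy in the gas phase, the change from B3LYP-D3(BJ)/def2-SVP to ωB97M-V/def2-TZVP//B3LYP-D3(BJ)/def2-SVP raises the barrier, counted from the minimum at the reactant end of the path, by 2.2 kcal/mol.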